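The 3-fluorophenyl member: `Fc1cccc([C:5]([C:1]2=[C:7]([CH3:6])CCC2)=[O:4])c1>>Fc1cccc(/[C:5](=[C:1]2\CCC[C:7]2=[CH2:6])[OH:4])c1`. The 1,3-dioxolan-2-yl member: `C1C[C:7]([CH3:6])=[C:1]([C:5](C2OCCO2)=[O:4])C1>>C1C[C:7](=[CH2:6])/[C:1](=[C:5](/C2OCCO2)[OH:4])C1`. The two reactions drawn here belong to one class: read from left to right, each is a [1,5] sigmatropic shift of hydrogen from a methyl group, cis to the carbonyl group, to the oxygen of an enone or enal, giving a dienol.

Both reactants share one core: a cyclopentene ring with a methyl group and a ketone carbonyl group on the two carbons of its double bond. In both reactions these two ring carbons are C1 and C7. C7 bears the methyl carbon C6, and C1 bears the carbonyl carbon C5, which is double-bonded to O4. H6 is the methyl hydrogen that shifts. The H6-C6 bond breaks and the H6-O4 bond forms. In the same step, C6-C7 rises to a double bond, C7-C1 drops to a single bond, C1-C5 rises to a double bond, and C5-O4 drops to a single bond.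

The one group that differs sits on C5. In the 3-fluorophenyl member, C5 carries a benzene ring with a fluorine atom meta to C5. In the 1,3-dioxolan-2-yl member, C5 carries a saturated ring with two oxygen atoms, joined through the carbon that lies between them. The group therefore stands on an atom of the reacting chain, directly bonded to C1 and O4, and its own bond to C5 is drawn single on both sides. Each product is a dienol, with C6 as a terminal methylene on C7 and with O4 as a hydroxyl oxygen on C5, which keeps its group.

Either member's barrier starts from the reactant at its lowest located minimum; the kind of energy and the level stay the same throughout: electronic energy, at B3LYP-D3(BJ)/def2-SVP; no structure is optimised anew in the solvent model: the geometries are the gas-phase ones; a gap is called only where it is larger than 1.0 kcal/mol. In the gas phase the calculation gives 28.1 kcal/mol for the 3-fluorophenyl member and 29.5 kcal/mol for the 1,3-dioxolan-2-yl member: the two lie 1.4 kcal/mol apart, and the 3-fluorophenyl member has the lower barrier. For the 3-fluorophenyl member the barrier in a conductor-like polarizable continuum model of acetonitrile is 29.5 kcal/mol, for the 1,3-dioxolan-2-yl member it is 30.8 kcal/mol: the 3-fluorophenyl member has the lower barrier, by 1.3 kcal/mol. Going from the gas phase to the conductor-like model of acetonitrile, the barrier of the 3-fluorophenyl member moves by +1.4 kcal/mol, that of the 1,3-dioxolan-2-yl member by +1.3 kcal/mol; the gap, the 1,3-dioxolan-2-yl member's barrier less the 3-fluorophenyl member's, goes from +1.4 kcal/mol to +1.3 kcal/mol: a move of 0.1 kcal/mol. Across 148 counted pairs of 120 reactions in this class, a barrier's move has a median size of 1.1 kcal/mol, a gap's move one of 0.2 kcal/mol, and eight of ten gaps move by no more than 0.4 kcal/mol; of the 54 pairs with a called gap in the gas phase the order is the same in the conductor-like model of acetonitrile for 44, the other way round for none and too close to call for 10; this pair is one of those counted. Turning to a further pair of the class, take the gap in the gas phase as the estimate of the gap in the conductor-like model of acetonitrile, usually to within 0.4 kcal/mol; a barrier by itself moves by 1.1 kcal/mol in the median, at least twice as far as a gap (0.2 kcal/mol); the 0.4 kcal/mol comes from the spread of the gaps' moves and says nothing of the error of the continuum model. With 0.1 kcal/mol, the move of this pair's gap lies within the allowance of 0.4 kcal/mol; the order of the two holds, with the 3-fluorophenyl member the lower in the gas phase as in the conductor-like model of acetonitrile.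

How often such an estimate holds was counted on some computed cases of the class; for further cases it may hold less often.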